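Start with the drawing and with what sits around the reacting atoms: `CC[C@@:4](CC=O)([CH2:3]C)[S@@:8](C)=[O:2]>>CC/[C:4](CC=O)=[CH:3]\C.C[S:8][OH:2]`. As drawn, from left to right, this step is a sulfoxide syn elimination. The starting molecule `CCC(CC)(CC=O)[S@@](C)=O` is a sulfoxide that also carries an aldehyde. C4 holds four groups: the sulfur S8, two ethyl groups, and a two-carbon chain that ends in the aldehyde. C3 is the methylene of one of those ethyl groups. It stands right next to C4 and bears the hydrogen H3. Besides C4, S8 carries a methyl group and the oxygen O2. In the step, H3 passes from C3 to O2: the H3-C3 bond breaks and the H3-O2 bond forms. The C4-S8 bond breaks in the same step, S8-O2 drops to a single bond, and C3-C4 rises to a double bond. The step gives two molecules. One is `C/[CH:3]=[C:4](\CC)CC=O`, an alkene that keeps the aldehyde, with its double bond between C3 and C4. The other is `C[S:8][OH:2]`, a sulfenic acid, in which O2 now carries the former H3. Every structure stays as optimised in the gas phase; a solvent model changes the energy alone; a barrier is counted from the reactant at its lowest located minimum; barriers are told in electronic energy, at B3LYP-D3(BJ)/def2-SVP. In a conductor-like polarizable continuum model of acetonitrile this step's barrier is 23.1 kcal/mol; in the SMD (solvation model based on density) continuum model of acetonitrile it is 22.4 kcal/mol: a change of -0.7 kcal/mol. In the class as counted, 96 steps, the median of the shifts is -0.8 kcal/mol, and -1.0 kcal/mol to -0.4 kcal/mol is the span of eight in ten; this step is one of the counted; it lies within that span. When a further step of the class is taken up, the estimate of the barrier in the SMD model of acetonitrile is the value in the conductor-like model of acetonitrile less 0.8 kcal/mol; the margin on that is 0.4 kcal/mol, the span's greatest distance from the median; such a margin leaves each model's own error aside. Taking this step as the case, 23.1 kcal/mol less 0.8 kcal/mol is 22.3 kcal/mol; the barrier computed in the SMD model of acetonitrile is 22.4 kcal/mol, a distance of 0.1 kcal/mol, inside the margin; without the 0.8 kcal/mol of the rule the gap is 0.7 kcal/mol. On the same geometries the more reliable ωB97M-V/def2-TZVP puts this step's gas-phase barrier 12.2 kcal/mol higher than B3LYP-D3(BJ)/def2-SVP does.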